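The forecaster thought first of one question on seeing the structures: how strongly was the triple bond activated? The structures are these: `c1cccc([C@@H](CC(NC2CCCC2)=O)NC(c2c(=O)c3cccnc3n(C[C:3]#[CH:6])c2)=O)c1.C1CCC(CC1)[N:1]=[N+:8]=[N-:9]>>C([c:3]1[n:9][n:8][n:1](C2CCCCC2)[cH:6]1)n1cc(C(=O)N[C@@H](c2ccccc2)CC(NC2CCCC2)=O)c(=O)c2cccnc21`. The forecaster was given the structures, the bonds that change, the method and what was asked, and no number. As drawn, the step is a cycloaddition of an azide to a terminal alkyne that gives the 1,4-triazole.

What can be read off the drawing? The substrate ends in a triple bond between C3 and C6, with one hydrogen on C6. C3 is joined to a methylene group, and that group is joined to a ring nitrogen of a fused heterocycle. The substrate also carries two amide groups, a phenyl ring and a cyclopentyl ring. The cyclohexyl azide is a chain of three nitrogens, N1, N8 and N9, with the cyclohexyl group on N1. Two bonds form, C6-N1 and C3-N9. The product carries a triazole ring of five atoms.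

What would a reader of these structures have to judge? The forecaster reasoned that the ring nitrogen should withdraw electrons only slightly through the sigma framework. It thought the cyclohexyl group a plain alkyl group. The barrier should then resemble that of a simple alkyl azide adding to a simple propargyl compound. The forecaster expected the cost to come from bending both partners and from the loss of their conjugation. The forecaster concluded with a single figure for the barrier.

How far apart should the reacting atoms stand at the saddle point? The forecaster pictured both forming bonds as long and unequal. The bond C6-N1 should be the shorter one. The forecaster argued that N1 should carry the largest coefficient in the relevant azide orbital and that C6 should be open. The bond C3-N9 was expected to be the longer one.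

Before any energy, a reader has to know what stands behind it. Counting starts at the separated molecules, in gas-phase electronic energy. Behind geometries and energies stands a neural network potential named OrbMol v2. The potential was trained to match ωB97M-V/def2-TZVPD. Energies and geometries both carry a correction from a small network taught on similar steps at the potential's target DFT level.

Do the two sides differ in energy? Between them stands an energy of reaction of -77.2 kcal/mol, between the separated, relaxed molecules of the two sides. How high is the barrier itself? The calculation arrives at a barrier of 14.8 kcal/mol. The blind guess of 19.5 kcal/mol for the barrier ended up 4.7 kcal/mol too high. A single starting conformer underlies the barrier.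

What do the bonds look like at the transition state? A measure of bonding has to be named for that. Wiberg bond orders and charges were computed with GFN2-xTB. For the two new contacts, the saddle point carries a bond order of 0.27 for C6-N1 at the transition state and a bond order of 0.30 for C3-N9. And the triple bond and the nitrogen chain of the azide? The same structure has a bond order of 2.56 for C6-C3, a bond order of 1.50 for N1-N8 and a bond order of 2.03 for N8-N9.

What distances belong to the finished bonds? The product has a C6-N1 separation of 1.35 Å at the product end of the path and C3-N9 at 1.36 Å at the path's end. Which distance, then, does the saddle point have for the bond to N1? The optimised structure has C6-N1 at 2.12 Å in the transition structure. The forecast of 2.12 Å for C6-N1 came out right to the printed digit. And for the bond to N9? Here the computed structure shows C3-N9 measuring 2.09 Å in the transition structure. The forecast of 2.28 Å for C3-N9 turned out 0.19 Å too long.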